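In `Cc1nc2ccc(Oc3cc(C(C)(C)C)c(OC[CH:6]=[CH2:5])[c:9]c3)cc2n1C>>Cc1nc2ccc(Oc3cc(C(C)(C)C)c4[c:9](c3)[C@@H:6]([CH2:5])CO4)cc2n1C`, C6-C9 forms and no bond breaks. C5-C6, a double bond in the reactant, falls to a single bond. The step is an attack of an aryl radical on an allyl group that closes a five-membered ring. C9 is the ring carbon that carries the unpaired electron, and it bears no hydrogen. One neighbour of C9 holds the ether oxygen of the allyl group, and the ring carbon beyond that one carries a tert-butyl group. An ether link to a benzimidazole unit stands on the ring carbon two bonds from C9. C6 is the inner carbon of the alkene and C5 its methylene end, so the new bond goes to the inner carbon and the unpaired electron of the product sits on C5, outside the ring. The product holds a new five-membered ring made of the oxygen, two carbons of the benzene ring and two carbons of the former allyl chain.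

How far apart do C6 and C9 stand at the saddle point, and what has become of C5-C6 in that same picture? The optimised transition state has C6-C9 measuring 2.34 Å in the transition structure, alongside C5-C6 at 1.34 Å in the transition structure. Set beside that picture is C5-C6 at 1.32 Å in the path's first minimum. The new ring carries C6-C9 measuring 1.51 Å at the product end of the path, beside C5-C6 at 1.48 Å at the product end of the path.

What is the barrier, and where does the step finish? The source of both energies and geometries is OrbMol v2, which is a neural network potential. For the energies below, gas-phase free energy (low modes treated after Grimme, at 298 K and 1 atm) is meant, counted from the starting minimum. The ring closure has a barrier of 2.8 kcal/mol. The step closes with a reaction energy of -34.2 kcal/mol between the path's two minima. The path started from a single initial conformer. The potential mimics ωB97M-V with def2-TZVPD.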